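I start from the drawn step: `O=[c:2]1[o:7][n:1][c:9]([CH2:4]C2OCCO2)[o:8]1>>O=[C:2]=[O:7].C1COC([CH2:4][N:1]=[C:9]=[O:8])O1`. The forecaster thought of the weak N1-O7 bond as the natural trigger. As drawn, from left to right, this step is a loss of carbon dioxide from a dioxazolone to an isocyanate (the Lossen type).

I read the drawing before anything else. The ring of the reactant has five atoms. Going round it, I meet C2, O7, N1, C9 and O8. C2 also carries a carbonyl oxygen. C9 carries C4, a methylene group, and C4 carries a second ring with two oxygens. On the product side, C2 and O7 leave as carbon dioxide. C4 ends up on N1, and O8 stays on C9. So C4-N1 forms, while C4-C9, N1-O7 and C2-O8 break. O7-C2 rises to a double bond, and so does C9-O8.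

Back to the forecaster. It reasoned that stretching N1-O7 would begin to open the ring and let carbon dioxide go. It expected C4 to slide across to N1 in the same event. The forecaster argued that the ring would have to be torn open against two ring bonds at once. It reasoned that C4 would have to detach partly before N1 was ready to receive it. The forecaster judged the barrier from those two costs. At the saddle point, C4-C9 should be stretched but still clearly bonding. The forecaster expected the C4-N1 contact to be the longer of the two. It expected N1-O7 to be largely broken and carbon dioxide to be departing. The migration would be only partway along. The forecaster concluded that the transition state would be central.

I have those guesses in front of me. Now I open the calculation, and I commit to geometry before energy. The saddle point is a true one, with a single imaginary frequency of 383i cm-1.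

I start with C4-C9. The reactant has a C4-C9 distance of 1.48 Å at the reactant end of the path. The computed geometry then has a C4-C9 distance of 1.56 Å at the transition state. The forecast of 1.85 Å for C4-C9 came out 0.29 Å too long.

Now C4-N1. The product has a C4-N1 distance of 1.43 Å at the product end of the path. Its computed partner is a C4-N1 distance of 2.19 Å at the transition state. The forecast of 2.25 Å for C4-N1 came out 0.06 Å too long, which counts as a hit.

The ring bonds N1-O7 and C2-O8 are next. The reactant holds an N1-O7 distance of 1.41 Å at the reactant end of the path and a C2-O8 distance of 1.38 Å. The optimised saddle structure holds an N1-O7 distance of 1.95 Å at the transition state and a C2-O8 distance of 2.21 Å.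

Now the climb. Energies are given in free energy (low modes after Grimme, 1 atm) at B3LYP-D3(BJ)/def2-SVP in the gas phase, unless something else is named, and a barrier is counted from the minimum at the reactant end of the path. I begin with three other functionals on the same geometry. One gives a 43.2 kcal/mol barrier in free energy (low modes after Grimme, 1 atm) above the minimum at the reactant end of the path at PBE0-D3(BJ)/def2-SVP//B3LYP-D3(BJ)/def2-SVP in the gas phase. The next gives a 39.6 kcal/mol barrier in free energy (low modes after Grimme, 1 atm) above the minimum at the reactant end of the path at ωB97M-V/def2-TZVP//B3LYP-D3(BJ)/def2-SVP in the gas phase. Then comes a 40.3 kcal/mol barrier in free energy (low modes after Grimme, 1 atm) above the minimum at the reactant end of the path at ωB97X-D/def2-TZVP//B3LYP-D3(BJ)/def2-SVP in the gas phase. I finish this list with a 35.3 kcal/mol barrier in free energy (low modes after Grimme, 1 atm) above the minimum at the reactant end of the path at B3LYP-D3(BJ)/def2-SVP in the gas phase. The blind forecast of 35.0 kcal/mol for the barrier in free energy (low modes after Grimme, 1 atm) above the minimum at the reactant end of the path at B3LYP-D3(BJ)/def2-SVP in the gas phase came out 0.3 kcal/mol too low, which counts as a hit.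

Where does the step end? The calculation has a reaction energy in free energy (low modes after Grimme, 1 atm) between the minima at the two ends of the path at B3LYP-D3(BJ)/def2-SVP in the gas phase that comes to -51.8 kcal/mol.

Then the medium, with one polar and one nonpolar case. Going from the gas phase to the SMD (solvation model based on density) continuum model of acetonitrile at B3LYP-D3(BJ)/def2-SVP, in electronic energy, raises the barrier, counted from the reactant at its lowest located minimum, by 1.5 kcal/mol. Going from the gas phase to the SMD (solvation model based on density) continuum model of toluene at B3LYP-D3(BJ)/def2-SVP, in electronic energy, moves the barrier, counted from the reactant at its lowest located minimum, by 0.9 kcal/mol, which counts as about the same.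

Now the look of the saddle point. I need the conventions, and the charges are IAO charges and the bond orders are of Wiberg's kind, in the IAO basis. I take the new bond and the old one on C4 together: the structure has a bond order of 0.15 for C4-N1 at the transition state and a bond order of 0.82 for C4-C9. I compare the ring bonds next. The bond order of N1-O7 at the transition state, 0.33, is larger than that of C2-O8, 0.16. The two bonds on their way to double bonds stand at a bond order of 1.70 for O7-C2 at the transition state and a bond order of 1.52 for C9-O8.

Now the charges. The calculation has -0.30 e on O8 at the reactant end of the path and -0.49 e on O8 at the transition state.

How far has each bond come? C4-N1 has covered 14% of the way to its product bond order, and C4-C9 has covered 19% of the way to its product bond order. N1-O7 has covered 67% of the way to its product bond order, and C2-O8 has covered 84% of the way to its product bond order. The imaginary mode has its own account. N1-O7 makes up 47% of the stretching of the four forming and breaking bonds in the imaginary mode, and C2-O8 makes up 36% of the stretching of the four forming and breaking bonds in the imaginary mode.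

I take the whole path now. The path runs in one stage. The four forming and breaking bonds have made 46% of their change in bond order on average at the transition state. The calculation also has a synchronicity of 0.57 at the transition state. The blind forecast that the transition state would be central holds: the saddle point is central.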